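`[BH3-:7][NH3+:8].CCC(C)(C)[CH:9]=[O:3]`

The question asks which bonds change in this step, in what manner they change, and how high its barrier stands.

H8-O3 and H7-C9 have to be made, and H8-N8 and B7-H7 have to be broken. The reaction as drawn is `[BH3-:7][NH3+:8].CCC(C)(C)[CH:9]=[O:3]>>[BH2:7][NH2:8].CCC(C)(C)[CH2:9][OH:3]`. As drawn, from left to right, this step is a transfer of two hydrogens from an amine borane to a carbonyl group. On the left, N8 carries H8 and a formal positive charge, B7 carries H7 and a formal negative charge, and B7 and N8 are joined to each other. The partner `CCC(C)(C)[CH:9]=[O:3]` has C9 doubly bonded to O3, and C9 stands next to a quaternary carbon that bears two methyl groups and an ethyl group. H8 moves from N8 to O3, and H7 moves from B7 to C9. On the right, the formal charges on B7 and N8 are gone, and the two species are `BN` and `CCC(C)(C)[CH2:9][OH:3]`. C9-O3 drops to a single bond. Two things stay open in the drawing: the place of the transition state on the path and the way the bonds change relative to each other.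

For the energies that come next, unless something else is named, an energy here is an electronic energy at B3LYP-D3(BJ)/def2-SVP in the gas phase, and a barrier is counted from the complex of the two partners. Bond orders are Wiberg bond orders in the IAO basis. The atoms to watch are H8 and H7. In the calculation, 1% into the stretch of the path in which the bonds change, the electronic energy at B3LYP-D3(BJ)/def2-SVP in the gas phase stands at 5.7 kcal/mol above the complex of the two partners; H8-O3 is 1.69 Å long (bond order 0.10), H7-C9 is 2.02 Å long (0.07), H8-N8 is 1.04 Å long (0.80), B7-H7 is 1.23 Å long (0.89).

Where does the transition state lie? The transition state lies at 41% of the stretch of the path in which the bonds change. How high does it stand? The calculation gives a barrier of 11.0 kcal/mol in electronic energy above the complex of the two partners at B3LYP-D3(BJ)/def2-SVP in the gas phase. Beside it stands a barrier of 14.4 kcal/mol in electronic energy above the complex of the two partners at ωB97M-V/def2-TZVP//B3LYP-D3(BJ)/def2-SVP in the gas phase. How far have the four bonds changed at that point? The four forming and breaking bonds have made 37% of their change in bond order at the transition state, on average: by that measure (under 40% early, over 60% late) it is early; where it lies on the way, in per cent of the stretch, is another measure.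

How do the two bonds to H7 stand against each other at the transition state? At the transition state, B7-H7 and H7-C9 are about equally far along. And the two bonds to H8? H8-O3 and H8-N8 are about equally far along at the transition state. Where on the path is each bond to H7 half changed? B7-H7 is half changed at 43% of the stretch of the path in which the bonds change, and H7-C9 is half changed at 44% of that stretch. Where is each bond to H8 half changed? H8-O3 is half changed at 47% of that stretch, and H8-N8 is half changed at 48% of that stretch. Do H8-O3 and H8-N8 change together or one after the other? Along the path H8-O3 and H8-N8 change together. The path has a single stage.

Past the transition state, the atoms to read are again H8 and H7. Then, 75% into the stretch of the path in which the bonds change, the electronic energy at B3LYP-D3(BJ)/def2-SVP in the gas phase stands at 5.6 kcal/mol below the complex of the two partners; H8-O3 is 0.98 Å long (bond order 0.75), H7-C9 is 1.12 Å long (0.83), H8-N8 is 1.71 Å long (0.12), B7-H7 is 1.73 Å long (0.12). At 75% of that stretch the path is not yet at its end: the energy there lies 8.0 kcal/mol above the minimum at the product end of the path. The calculation arrives at a reaction energy in electronic energy between the minima at the two ends of the path at B3LYP-D3(BJ)/def2-SVP in the gas phase that comes to -13.6 kcal/mol.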